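Look at the groups on and next to the reacting atoms in this reaction as drawn: `Cl[C:4]1=[CH:2][CH2:8][CH2:6][CH:7]=[CH:10]1.CN1C(=O)[CH:1]=[CH:13]C1=O>>Cl[c:4]1[cH:2][cH:8][cH:6][cH:7][cH:10]1.CN1C(=O)[CH2:1][CH2:13]C1=O`. The step drawn here, read from left to right, is a transfer of two hydrogens from a dihydroarene to an alkene, drawn as one step. What does the molecule on the left carry? It is a six-membered carbon ring with a chlorine on C4. C4-C2 and C7-C10 are drawn as double bonds, and the single bond C10-C4 links them. C8 and C6 are the ring's two methylene carbons, and they are bonded to each other. H8 sits on C8 and H6 sits on C6, and each of these carbons bears one further hydrogen that stays in place. Neither carbon bears the chlorine: C2 stands between C4 and C8, while C10 and C7 stand between C4 and C6. And the partner? It is a five-membered imide ring with a methyl group on nitrogen and a carbonyl carbon on either side of that nitrogen. C1 and C13 are joined by the ring's double bond. Each bears one hydrogen and is bonded to a carbonyl carbon. Which bonds change? C8-H8 and C6-H6 break, while H8-C1 and H6-C13 form, and C1-C13 drops to a single bond. In the six-membered ring, C8-C6, C8-C2, C6-C7 and C10-C4 gain double-bond character, and C4-C2 and C7-C10, drawn double on the left, end as bonds of the benzene ring. What is new on the right? You have chlorobenzene, with the chlorine still on C4, and a saturated imide ring in which C1 bears the former H8 and C13 bears the former H6. Gas phase, electronic energies, barriers from the separated molecules; the geometries come from B3LYP-D3(BJ)/def2-SVP. Between B3LYP-D3(BJ)/def2-SVP and ωB97M-V/def2-TZVP this step's barrier moves by +12.1 kcal/mol: from 14.5 kcal/mol to 26.6 kcal/mol. Among the 33 steps of its class computed alike the median move is +11.4 kcal/mol; between +10.8 kcal/mol and +11.9 kcal/mol lie eight of ten: this step lies over the upper end of that span. A next step of this class computed alike: its barrier at B3LYP-D3(BJ)/def2-SVP plus the class's median, give or take 0.6 kcal/mol, is what to expect at ωB97M-V/def2-TZVP: it held in eight of ten or more of these steps. For this step the sum did not come within the allowance: 25.9 kcal/mol, 0.7 kcal/mol from its barrier at ωB97M-V/def2-TZVP; without the median added the miss is 12.1 kcal/mol; this step is itself among the 33 steps counted.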